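The forecaster saw the two drawn molecules, the list of bonds that change, the method and the medium. It saw no energy, no length and no bond order. What the structures show is this: partner A is `C=[C:2](O)[OH:8]`, which bears C2 and O8, and partner B is `C[C:7]#[N:4]`, which bears N4 and C7. In `C=[C:2](O)[OH:8]` the atom C2 carries a methylene end and two hydroxyl groups, one of which holds O8. In `C[C:7]#[N:4]` the atom C7 carries a methyl group and is triply bonded to N4. On the way to `C=[C:2](O)/[N:4]=[C:7](/C)[OH:8]` the bond C2-N4 forms, the bond C7-O8 forms and the bond C2-O8 breaks. The hydroxyl group thus moves as a whole from one carbon to the other, and the nitrile ends up between C2 and O8. The four reacting atoms can only meet in a ring of four atoms.

The forecaster reasoned that no acid or base is at hand to open an ionic route, so it expected a single passage through that ring. It expected positive character to build up on C2 as O8 departs. The forecaster thought that the remaining hydroxyl group and the double bond on C2 would stabilise this character (mistakenly for the double bond, whose π system lies at right angles to the orbital that O8 leaves empty), so the bond from C2 to O8 should be strongly stretched at the saddle point. The forecaster judged the nitrile carbon to be a weak electrophile, so the new bond from C7 to O8 should be only partly made there. For the height of the barrier the forecaster argued that poor orbital overlap in the small ring should make it costly, and that the help at C2 should take something off it. The transition state itself was expected to stand midway between the two ends.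

Now the calculation, beginning with geometry. On the course of the path, the path runs in one stage. The breaking bond starts from a C2-O8 distance of 1.37 Å at the reactant end of the path, and the optimised saddle point has a C2-O8 distance of 1.76 Å at the transition state. For this bond, the forecast of 2.05 Å for C2-O8 is 0.29 Å longer than the calculated value. The migrating oxygen is also bound to its new carbon: the saddle point shows a C7-O8 distance of 1.58 Å, against a C7-O8 distance of 1.36 Å at the product end of the path. The blind forecast of 1.95 Å for C7-O8 at the transition state is 0.37 Å longer than the calculated value. The third side of the ring, from the nitrogen to the carbon that gives up the oxygen, appears as a C2-N4 distance of 1.97 Å.

Lengths alone leave open how far each bond has changed, and bond orders address that; charges are IAO charges and bond orders are Wiberg bond orders in the IAO basis, at B3LYP-D3(BJ)/def2-SVP. In these terms C2-O8 has covered 52% of the way to its product bond order at the transition state, and C7-O8 has covered 60% of the way to its product bond order. For the bond to nitrogen, C2-N4 has covered 36% of the way to its product bond order. Over the whole ring, on average the three forming and breaking bonds stand at 49% of their change in bond order. As to where the saddle point lies between the two ends, the blind forecast that the transition state would be central holds: this is a central transition state.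

The energy remains, and its convention comes with it: barriers are counted from the complex of the two partners; unless something else is named they are given in electronic energy, in the gas phase, at M06-2X/def2-TZVP//B3LYP-D3(BJ)/def2-SVP. Splitting the saddle point into its two distorted molecules tells what bending each one costs: the electronic distortion energy of partner A at B3LYP-D3(BJ)/def2-SVP in the gas phase, 50.0 kcal/mol, is larger than that of partner B, 16.7 kcal/mol. Between the two fragments the calculation finds an electronic interaction energy of 3.1 kcal/mol between the two distorted partners at the transition state at B3LYP-D3(BJ)/def2-SVP in the gas phase. The two ends of the path are linked by a reaction energy in electronic energy between the minima at the two ends of the path at M06-2X/def2-TZVP//B3LYP-D3(BJ)/def2-SVP in the gas phase that comes to -3.2 kcal/mol. The climb to the four-membered ring comes out as a barrier of 82.8 kcal/mol in electronic energy above the complex of the two partners at M06-2X/def2-TZVP//B3LYP-D3(BJ)/def2-SVP in the gas phase. On that height, the blind forecast of 43.0 kcal/mol for the barrier in electronic energy above the complex of the two partners at M06-2X/def2-TZVP//B3LYP-D3(BJ)/def2-SVP in the gas phase lies 39.8 kcal/mol under the calculated value.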